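The ring of atoms in which the bonds change has six members at the saddle point of this step, `CS[C:5](=[S:3])[O:2][C:1](C)(C)[CH:8](C)C>>CS[C:5]([SH:3])=[O:2].C[C:1](C)=[C:8](C)C`: S3, C5, O2, C1, C8 and H8. As drawn, from left to right, this step is a Chugaev elimination.

What goes in? The reactant `CS[C:5](=[S:3])[O:2][C:1](C)(C)[CH:8](C)C` is one neutral molecule, with no formal charge on any atom. Its centre is C5, a carbon with three neighbours: S3 by a double bond, O2 by a single bond, and the sulfur of a methylthio group by a single bond. O2 links C5 to the alkyl part of the molecule. As drawn, S3, C5, O2, C1, C8 and H8 stand in an open chain here, with S3 at one end and H8 at the other.

What sits on the reacting atoms? C1 is bonded to O2 and C8, bears two methyl groups and carries no hydrogen. C8 is bonded to C1 and H8 and also bears two methyl groups, and H8 is the one hydrogen on C8. Every other hydrogen of the molecule belongs to a methyl group. On C5 stands the methylthio group, which remains there from left to right. S3 carries no group of its own in the reactant, and O2 has only C5 and C1 as neighbours.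

Which bonds form and which break? One bond forms: H8-S3 is the new bond. Two bonds break: H8-C8 and C1-O2. Three other bonds change their order as drawn. C8-C1 rises to a double bond. O2-C5 rises to a double bond. C5-S3 drops to a single bond.

What comes out? Two neutral molecules do. The first, `CS[C:5](=[O:2])[SH:3]`, holds C5 with its methylthio group, O2 as a carbonyl oxygen, and S3 as a thiol sulfur that bears the former H8. The second, the alkene `C[C:1](C)=[C:8](C)C`, holds C1 and C8 joined by a double bond, with two methyl groups on each of these carbons and no hydrogen on either.

How far have the changing bonds come at the saddle point?

How far a bond has come means the share that it has made of its change in Wiberg bond order between the path's two ends; energies are electronic, at B3LYP-D3(BJ)/def2-SVP, in the gas phase, counted from the minimum at the reactant end of the path. 26.8 kcal/mol up to the saddle point, +2.8 kcal/mol from end to end of the path. The saddle point in numbers: H8-S3 1.91 Å (bond order 0.24), H8-C8 1.19 Å (bond order 0.64) and C1-O2 2.24 Å (bond order 0.20). There the three forming and breaking bonds have come 45% of their way on the mean; in its class, 61 steps computed alike, the median is 45% and eight of ten lie between 40% and 51%: this step lies inside that span. Halved at the median of their reaction energies, +3.3 kcal/mol, these steps show a median of 42% at the saddle points of the half with the lower reaction energies and of 48% in the other half: in this class the bonds have come less far at the saddle points of the steps with the lower reaction energies; this step is of the half with the lower reaction energies. Three classes, computed alike and ordered by their median reaction energies, each with that median and, behind it, the median of how far the bonds have come at its saddle points: 39 steps of the kind a gas-phase shift of a hydrogen from oxygen to silicon within the Lewis adduct of a silylene with a single water or alcohol molecule, the second half of the insertion into the O-H bond: -55.9 kcal/mol, 60%; 118 steps of the kind a six-electron ring closure of a dienylketene to a cyclohexa-2,4-dienone: -28.6 kcal/mol, 27%; this step's own class, 61 steps: +3.3 kcal/mol, 45%. A next step of this step's class has 6 points to allow for around the class's median: eight of ten or more of its steps keep within that; less far the lower that next step's reaction energy.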